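The bonds to be made in `[CH:7]#[N+:3][O-:5].CC[C:8]#[C:9]C>>CC[c:8]1[o:5][n:3][cH:7][c:9]1C` are C7-C9 and O5-C8. No bond is drawn as breaking: C7-N3 and C9-C8, triple on the left, stand on the right as bonds of the ring, and that ring of five atoms runs through C8, O5, N3, C7 and C9. C7 keeps its hydrogen, C8 carries the ethyl group and C9 the methyl group. On the left N3 bears a formal positive charge and O5 a formal negative one; on the right neither atom is charged. The step drawn here, read from left to right, is a 1,3-dipolar cycloaddition of a nitrile oxide to an alkyne.

How high is the saddle point between the two molecules and the ring? Which number answers that, once zero-point energy, enthalpy, free energy, the treatment of low modes and the standard state each come into the count? And where does the path end?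

What follows is electronic energy at ωB97M-V/def2-TZVP on geometries from B3LYP-D3(BJ)/def2-SVP in the gas phase, with each barrier counted from the separated molecules, wherever nothing else is named. The starting figure for this step is a barrier of 17.7 kcal/mol at ωB97M-V/def2-TZVP//B3LYP-D3(BJ)/def2-SVP in the gas phase, in electronic energy, above the separated molecules.

Every barrier from here on belongs to that same saddle point; what differs is the quantity read at it. Zero-point energy is the vibrational energy that a molecule keeps even in its lowest quantum state. With that term in the count, the step stands at a barrier of 19.0 kcal/mol at ωB97M-V/def2-TZVP//B3LYP-D3(BJ)/def2-SVP in the gas phase, in electronic energy with zero-point energy, above the separated molecules. Going from electronic energy to electronic energy with zero-point energy at B3LYP-D3(BJ)/def2-SVP in the gas phase raises the barrier, counted from the separated molecules, by 1.3 kcal/mol.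

Enthalpy comes next, with a barrier of 18.0 kcal/mol at ωB97M-V/def2-TZVP//B3LYP-D3(BJ)/def2-SVP in the gas phase, in enthalpy, above the separated molecules. Going from electronic energy to enthalpy at B3LYP-D3(BJ)/def2-SVP in the gas phase moves the barrier, counted from the separated molecules, by 0.3 kcal/mol: the two values count as about the same.

Free energy is the next kind in line, and it brings two further choices with it. In the harmonic treatment, the climb comes out as a barrier of 30.5 kcal/mol at ωB97M-V/def2-TZVP//B3LYP-D3(BJ)/def2-SVP in the gas phase, in free energy (harmonic, 1 atm), above the separated molecules. Going from electronic energy to free energy (harmonic, 1 atm) at B3LYP-D3(BJ)/def2-SVP in the gas phase raises the barrier, counted from the separated molecules, by 12.8 kcal/mol.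

The treatment of the low modes is the first of the two choices, and it gives a barrier of 30.2 kcal/mol at ωB97M-V/def2-TZVP//B3LYP-D3(BJ)/def2-SVP in the gas phase, in free energy (low modes after Grimme, 1 atm), above the separated molecules. The standard state is the second. Taken at the molar standard state, the harmonic treatment gives a barrier of 28.7 kcal/mol at ωB97M-V/def2-TZVP//B3LYP-D3(BJ)/def2-SVP in the gas phase, in free energy (harmonic, 1 M), above the separated molecules. With both choices made, the figure is a barrier of 28.3 kcal/mol at ωB97M-V/def2-TZVP//B3LYP-D3(BJ)/def2-SVP in the gas phase, in free energy (low modes after Grimme, 1 M), above the separated molecules.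

The path ends with a -76.7 kcal/mol reaction energy at B3LYP-D3(BJ)/def2-SVP in the gas phase, in electronic energy, between the minima at the two ends of the path. The same path shows a -81.0 kcal/mol reaction energy at ωB97M-V/def2-TZVP//B3LYP-D3(BJ)/def2-SVP in the gas phase, in electronic energy, between the minima at the two ends of the path.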